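`COC(=O)c1ccc(/[CH:5]=[CH:9]\[O:2][CH2:3][C:6]#[CH:4])cc1`

I start with what is drawn. C5 carries the aryl ring, and that ring bears a methyl ester group in the para position. C5 is double-bonded to C9, and C9 holds the ether oxygen O2. O2 is tied to the methylene carbon C3. C3 is joined to C6, and C6 is triple-bonded to the terminal carbon C4. Here is the step: `COC(=O)c1ccc(/[CH:5]=[CH:9]\[O:2][CH2:3][C:6]#[CH:4])cc1>>COC(=O)c1ccc([C@H:5]([CH:4]=[C:6]=[CH2:3])[CH:9]=[O:2])cc1`.

I commit to the bookkeeping. C5-C4 forms. O2-C3 breaks. C5-C9 drops to a single bond. C9-O2 rises to a double bond. C3-C6 rises to a double bond. C4-C6 drops to a double bond. That leaves an aldehyde at C9 and an allene across C4, C6 and C3.

The step drawn here, read from left to right, is a propargyl Claisen-type [3,3]-sigmatropic rearrangement to an allene.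

What would the structures alone lead me to expect? The forecaster reasoned that nothing leaves and no intermediate is possible, so the path should run in one stage. It reasoned that the aryl ring at C5 would carry any charge or radical character as the old bond loosens. The forecaster argued that the fragment around C3, C6 and C4 could spread cationic character too. It concluded that both fragments could tolerate a loose transition state. O2-C3 was expected to stretch ahead of the closing of C5-C4. The transition state should sit near the middle of the path, with both bonds partial. The forecaster thought that bending the alkyne would cost energy. It reasoned that losing the conjugation of the aryl ring with the enol ether double bond would cost energy as well, and that the ring would give some back in the partly broken state.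

Now the path itself. Unless something else is named, an energy here is an electronic energy at B3LYP-D3(BJ)/def2-SVP in the gas phase, and a barrier is counted from the minimum at the reactant end of the path. By bond order is meant the Wiberg bond order in the IAO basis, by charge the IAO charge.

The bonds I watch are C5-C4 and O2-C3. At 23% of the stretch of the path in which the bonds change the electronic energy at B3LYP-D3(BJ)/def2-SVP in the gas phase is 25.2 kcal/mol above the minimum at the reactant end of the path, with C5-C4 at 2.49 Å (bond order 0.13), O2-C3 at 1.75 Å (0.64).

Where does the transition state lie? The transition state comes at 37% of the stretch of the path in which the bonds change. On its position: the blind forecast that the transition state would be central does not hold: judged by how far the bond changes have come, the transition state is early.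

Do C5-C4 and O2-C3 change together or one after the other? The forecast that O2-C3 would change before C5-C4 along the path holds: along the path C5-C4 lags behind O2-C3. O2-C3 reaches half of its change at 35% of the stretch of the path in which the bonds change, and C5-C4 reaches half of its change at 57% of that stretch.

Now I want the barrier. The calculation also gives a 33.4 kcal/mol barrier in electronic energy above the minimum at the reactant end of the path at ωB97M-V/def2-TZVP//B3LYP-D3(BJ)/def2-SVP in the gas phase. Next comes a 27.9 kcal/mol barrier in electronic energy above the minimum at the reactant end of the path at B3LYP-D3(BJ)/def2-SVP in the gas phase. The blind forecast of 29.0 kcal/mol for the barrier in electronic energy above the minimum at the reactant end of the path at B3LYP-D3(BJ)/def2-SVP in the gas phase came out 1.1 kcal/mol too high, which counts as a hit.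

As for the course of the path, the blind forecast that the path would run in one stage holds: the path runs in one stage.

Back to C5-C4 and O2-C3 once more. At 96% of the stretch of the path in which the bonds change the electronic energy at B3LYP-D3(BJ)/def2-SVP in the gas phase is 2.5 kcal/mol below the minimum at the reactant end of the path, with C5-C4 at 1.60 Å (bond order 0.89), O2-C3 at 2.45 Å (0.03).

At 96% of that stretch the path is not yet at its end: the energy there lies 15.6 kcal/mol above the minimum at the product end of the path. The step has a reaction energy in electronic energy between the minima at the two ends of the path at B3LYP-D3(BJ)/def2-SVP in the gas phase that comes to -18.1 kcal/mol.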